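For my own later use, starting with what the forecaster had in hand: the structures, the list of bonds that change, the level, the medium and the question asked. It saw no number from the calculation, so everything in its reasoning comes from the drawing alone.

The reaction as drawn: `C=[C:3](C)[O:4][CH2:7]/[N:8]=C/O>>[O:4]=[CH2:7].C=[C:3](C)/[N:8]=C\O`

Reading the left side first: C3 carries a methyl group and a terminal methylene joined by a double bond, and it is bonded to O4. O4 is bonded to C7, a methylene carbon, and C7 is bonded to N8. N8 is doubly bonded to a carbon that bears a hydroxyl group. On the right side, O4 and C7 have left as formaldehyde, and C3 sits directly on N8. So C3-O4 and C7-N8 break, C3-N8 forms, and C7-O4 rises to a double bond. The reacting atoms C3, O4, C7 and N8 form a ring of four atoms at the transition state.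

Now the forecast. The forecaster argued that a cycle of four atoms would lack the comfortable shape of a six-atom pericyclic step, and that this would cost energy. It reasoned that the methyl group and the terminal methylene should ease the positive charge building on C3 as O4 departs, a mistake in the case of the methylene, whose double bond makes C3 vinylic and cannot delocalise that charge. The forecaster expected N8 to attack C3 through its lone pair, with the hydroxyl group making N8 a better donor. It thought O4 would leave easily because it would gain a pi bond to C7. The forecaster concluded that these effects would take the barrier down somewhat and not dramatically. For the geometry, the forecaster assumed that bonds breaking and forming in a balanced way would make the step roughly synchronous. It expected C3-N8 and C3-O4 both to sit at intermediate lengths at the saddle point. The forecaster concluded that the transition state would be central along the path.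

Over to the calculation. The level is M06-2X/def2-TZVP//B3LYP-D3(BJ)/def2-SVP in the gas phase and the energies are given in electronic energy, unless something else is named; a barrier is counted from the minimum at the reactant end of the path. The two ends of the path come with a 14.4 kcal/mol reaction energy in electronic energy between the minima at the two ends of the path at M06-2X/def2-TZVP//B3LYP-D3(BJ)/def2-SVP in the gas phase. How high is the climb between them? The step has a barrier in electronic energy above the minimum at the reactant end of the path at M06-2X/def2-TZVP//B3LYP-D3(BJ)/def2-SVP in the gas phase that comes to 68.7 kcal/mol. The blind forecast of 47.0 kcal/mol for the barrier in electronic energy above the minimum at the reactant end of the path at M06-2X/def2-TZVP//B3LYP-D3(BJ)/def2-SVP in the gas phase came out 21.7 kcal/mol too low.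

The saddle point itself has a single imaginary frequency of 635i cm-1. Now the lengths. The optimised structures have C3-O4 measuring 1.37 Å at the reactant end of the path and C3-O4 measuring 1.83 Å at the transition state. The forecast of 1.92 Å for C3-O4 came out 0.09 Å too long, which counts as a hit. Next comes the new bond, with C3-N8 measuring 1.41 Å at the product end of the path and C3-N8 measuring 1.71 Å at the transition state. The forecast of 2.02 Å for C3-N8 came out 0.31 Å too long. The remaining bond has C7-N8 measuring 1.43 Å at the reactant end of the path and C7-N8 measuring 1.48 Å at the transition state.

What about the charges on the two heteroatoms? The bond orders are of Wiberg's kind, in the IAO basis and the charges are IAO charges, at B3LYP-D3(BJ)/def2-SVP. Oxygen has -0.36 e on O4 at the reactant end of the path and -0.55 e on O4 at the transition state. Nitrogen has -0.33 e on N8 at the reactant end of the path and -0.14 e on N8 at the transition state.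

Which motions carry the imaginary mode? Of the stretching of the three forming and breaking bonds in the imaginary mode, C3-O4 makes up 56%. In the same mode, of the stretching of the three forming and breaking bonds in the imaginary mode, C3-N8 makes up 41%. Of the stretching of the three forming and breaking bonds in the imaginary mode, C7-N8 makes up 3%.

Then the question of how far each bond has come. The saddle point has a C3-N8 bond order of 0.63 at the transition state and a C3-O4 bond order of 0.47. Beside these stand a C7-N8 bond order of 0.91 and a C7-O4 bond order of 1.09. C3-N8 stands at 59% of its change in bond order. C3-O4 stands at 55% of its change in bond order. C7-N8 stands at 13% of its change in bond order. With C7-N8 lagging behind the other two bonds, the step is less synchronous than forecast. On average the three forming and breaking bonds stand at 42% of their change in bond order. The path runs in one stage. The blind forecast that the transition state would be central holds: the saddle point is central.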